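We have two bonds to deal with in `C=[C:4]([O:6]N)/[CH:8]=[C:1](\C)O>>C=[C:4]=[CH:8][C:1](C)(O)[O:6]N`: C4-O6 breaks and C1-O6 forms. Let us read the left side slowly. C4 carries a methylene end through a double bond, O6 with its amino group, and C8. C8 holds one hydrogen and is joined to C1 by a double bond, and C1 carries a methyl group and a hydroxyl group. Now the right side. O6 stands on C1, which has four single bonds there: to C8, to the methyl group, to the hydroxyl group and to O6. C4 sits between two double bonds, one to the methylene carbon and one to C8.

Let us count the neighbours of O6 on the board. On the left they are C4 and the nitrogen; on the right they are C1 and the nitrogen. The nitrogen stays on O6 on both sides, and the hydroxyl oxygen stays on C1, so we must keep the two oxygens apart when we talk. O6 has to pass from C4 to C1, and C8 stays in the chain between them. C1-C8 drops to a single bond, and C4-C8 rises to a double bond. At the transition state the reacting atoms C1, C8, C4 and O6 form a ring of four atoms.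

For the numbers, energies are given in electronic energy at B3LYP-D3(BJ)/def2-SVP in the gas phase, unless something else is named, and a barrier is counted from the minimum at the reactant end of the path. Throughout, bond orders are Wiberg bond orders in the IAO basis. The path has a single stage.

Let us keep our eyes on O6 and its two carbon partners. How long are C1-O6 and C4-O6 at a point on the climb? 25% into the stretch of the path in which the bonds change, the electronic energy at B3LYP-D3(BJ)/def2-SVP in the gas phase stands at 39.7 kcal/mol above the minimum at the reactant end of the path; C1-O6 is 2.19 Å long (bond order 0.08), C4-O6 is 1.44 Å long (0.93).

We stay with O6 between C1 and C4. Where does the transition state lie? The transition state comes at 60% of the stretch of the path in which the bonds change. Judged by how far the bond changes have come, the transition state is central.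

How high does it stand? The calculation gives a barrier in electronic energy above the minimum at the reactant end of the path at B3LYP-D3(BJ)/def2-SVP in the gas phase that comes to 58.1 kcal/mol. Beside it stands a barrier in electronic energy above the minimum at the reactant end of the path at ωB97M-V/def2-TZVP//B3LYP-D3(BJ)/def2-SVP in the gas phase that comes to 58.9 kcal/mol.

And what do C1-O6 and C4-O6 look like at the transition state? 60% into the stretch of the path in which the bonds change, the electronic energy at B3LYP-D3(BJ)/def2-SVP in the gas phase stands at 58.1 kcal/mol above the minimum at the reactant end of the path; C1-O6 is 1.89 Å long (bond order 0.44), C4-O6 is 1.82 Å long (0.47).

The point at 60% of that stretch is not the path's end: its energy stands 41.2 kcal/mol above the minimum at the product end of the path. For the whole step we have a 16.9 kcal/mol reaction energy in electronic energy between the minima at the two ends of the path at B3LYP-D3(BJ)/def2-SVP in the gas phase.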